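`Cl[C:2]1=[C:4](C2OCCO2)[O:5][C:9](=[O:8])[C:6]1=[O:1]>>[O+:8]#[C-:9].Cl[C:2]([C:4](C1OCCO1)=[O:5])=[C:6]=[O:1]`

`Fc1ccc([C:4]2=[C:2](Cl)[C:6](=[O:1])[C:9](=[O:8])[O:5]2)cc1>>[O+:8]#[C-:9].Fc1ccc([C:4](=[O:5])[C:2](Cl)=[C:6]=[O:1])cc1`

Taken from left to right as drawn, the one reaction is a loss of carbon monoxide from a furan-2,3-dione to an alpha-oxoketene and so is the other.

Common to the 1,3-dioxolan-2-yl member and the 4-fluorophenyl member: one molecule on the left-hand side, a five-membered ring running C2, C4, O5, C9, C6, with chlorine on C2, O1 double-bonded to C6 and O8 double-bonded to C9. C2-C4 is the ring's double bond. Two molecules on the right-hand side: carbon monoxide, made of C9 and O8, and an open chain with C4, C2 and C6 in a row.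

Bond changes, told once for both members: O5-C9 breaks and C9-C6 breaks, which takes C9 and O8 out of the ring and leaves the rest open. No pair of atoms is bonded on the right that was unbonded on the left; what is new is extra bonding between neighbours. O5-C4 rises to a double bond, making C4 a ketone carbon. C6-C2 rises to a double bond, giving the ketene end with O1 on C6. C2-C4 drops to a single bond. C9-O8 rises to a triple bond.

The one group that changes is the group on C4: in the 1,3-dioxolan-2-yl member a ring attached through the carbon between its two oxygens, in the 4-fluorophenyl member a benzene ring with fluorine para to the attachment. Left-hand side: it sits directly on C4, an atom whose bonds change, with O5 and C2 as ring neighbours. Right-hand side: it sits on that same C4, between O5 and the ketene end.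

The four numbers rest on the structures optimised at B3LYP-D3(BJ)/def2-SVP; gas phase and electronic energy are common to the four reaction energies; a reaction energy is, for both members, the difference between the separate, relaxed molecules of the two sides, left-hand side subtracted from right-hand side; reaction energies are ranked with their signs, the more negative being the lower, and not ranked at 1.0 kcal/mol or less apart.

The 1,3-dioxolan-2-yl member's reaction energy at B3LYP-D3(BJ)/def2-SVP amounts to 20.6 kcal/mol, the 4-fluorophenyl member's to 29.0 kcal/mol, so that the 1,3-dioxolan-2-yl member lies 8.4 kcal/mol lower.

At B3LYP-D3(BJ)/def2-TZVP the 1,3-dioxolan-2-yl member shows a reaction energy of 13.9 kcal/mol, the 4-fluorophenyl member one of 22.6 kcal/mol; the 1,3-dioxolan-2-yl member's reaction energy is the lower of the two, by 8.7 kcal/mol.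

The difference, the 4-fluorophenyl member's reaction energy less the 1,3-dioxolan-2-yl member's, is itself a reaction energy: that of a formal exchange, the 4-fluorophenyl member's reaction run forwards and the 1,3-dioxolan-2-yl member's run backwards.

From B3LYP-D3(BJ)/def2-SVP to B3LYP-D3(BJ)/def2-TZVP, -6.7 kcal/mol is the shift of the 1,3-dioxolan-2-yl member's reaction energy and -6.4 kcal/mol that of the 4-fluorophenyl member's; with its sign, the difference is +8.4 kcal/mol before and +8.7 kcal/mol after the change, 0.3 kcal/mol apart.

From 238 reactions of this class 345 pairs were formed and counted: the median shift of a reaction energy is 6.5 kcal/mol in size, the median change of a difference 0.3 kcal/mol; eight in ten differences change by 0.7 kcal/mol or less; for the 200 pairs that can be ranked at B3LYP-D3(BJ)/def2-SVP, the ranking at B3LYP-D3(BJ)/def2-TZVP is the same in 190, reversed in none and too close to call in 10; this pair was itself counted.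

In the case of one more pair from this class, take the difference at B3LYP-D3(BJ)/def2-TZVP to be its value at B3LYP-D3(BJ)/def2-SVP: within 0.7 kcal/mol of that value eight times out of ten; in 190 of the 200 ranked pairs the lower member stays the same; the 0.3 kcal/mol of a difference compares with 6.5 kcal/mol for a reaction energy on its own: at least double; agreement between the two settings is counted; the accuracy of either level is a separate matter.

This pair's own difference changes by 0.3 kcal/mol between the two settings, within the rule's 0.7 kcal/mol; the 1,3-dioxolan-2-yl member stays the lower member, at B3LYP-D3(BJ)/def2-SVP and at B3LYP-D3(BJ)/def2-TZVP.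

How often such an estimate holds was counted on some computed cases of the class; for further cases it may hold less often.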